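Bonds to make and change in `CC(C)/[C:3](C)=[S+:9]/[O-:4].C[C:1]#[C:7]Br>>CC(C)[C@@:3]1(C)[S:9][O:4][C:7](Br)=[C:1]1C`: C3-C1 and O4-C7 are the two new bonds. C3-S9 drops to a single bond. C1-C7, a triple bond on the left, stands as a double bond on the right. No bond is lost outright. C3 carries a methyl and an isopropyl group, C1 a methyl group, C7 the bromine. S9 and O4 stay bonded to each other, so the drawn product closes the ring C3, S9, O4, C7, C1, and the formal charges on S9 and O4 are gone on the right.

As drawn, from left to right, this step is a 1,3-dipolar cycloaddition of a sulfine (a thiocarbonyl oxide) to an alkyne.

At the saddle point the reacting atoms form a ring of five atoms. The saddle point and the minima on both sides were optimised at B3LYP-D3(BJ)/def2-SVP in gas phase; every other level in these notes is a single point on those geometries.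

Open questions for later me. How high is the barrier at the geometry's own level? How far from that number do the other levels land, and in which direction? What does each level give for the reaction energy?

Convention for these notes: barriers are counted from the separated molecules; unless something else is named they are given in electronic energy, in the gas phase, at B3LYP-D3(BJ)/def2-SVP.

The calculation gives a barrier in electronic energy above the separated molecules at B3LYP-D3(BJ)/def2-SVP in the gas phase that comes to 17.6 kcal/mol. Across the step it finds a reaction energy of -61.3 kcal/mol in electronic energy between the separate, relaxed molecules of the two sides at B3LYP-D3(BJ)/def2-SVP in the gas phase. Those two numbers are the reference for everything below.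

My order for the rest: the two levels that share one basis set, then the level that shares its basis set with the geometry's own level, then the two levels that share a third basis set.

The opening single point yields a barrier in electronic energy above the separated molecules at B3LYP/6-31G(d)//B3LYP-D3(BJ)/def2-SVP in the gas phase that comes to 27.4 kcal/mol. Beside it stands a reaction energy of -49.9 kcal/mol in electronic energy between the separate, relaxed molecules of the two sides at B3LYP/6-31G(d)//B3LYP-D3(BJ)/def2-SVP in the gas phase. In electronic energy in the gas phase, the change from B3LYP-D3(BJ)/def2-SVP to B3LYP/6-31G(d)//B3LYP-D3(BJ)/def2-SVP raises the barrier, counted from the separated molecules, by 9.8 kcal/mol.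

The other level of this pair comes out with a barrier in electronic energy above the separated molecules at M06-2X/6-31G(d)//B3LYP-D3(BJ)/def2-SVP in the gas phase that comes to 20.3 kcal/mol. For the two sides of the step it has a reaction energy of -66.3 kcal/mol in electronic energy between the separate, relaxed molecules of the two sides at M06-2X/6-31G(d)//B3LYP-D3(BJ)/def2-SVP in the gas phase. Against the reference, in electronic energy in the gas phase, the change from B3LYP-D3(BJ)/def2-SVP to M06-2X/6-31G(d)//B3LYP-D3(BJ)/def2-SVP raises the barrier, counted from the separated molecules, by 2.7 kcal/mol.

Next is the level that keeps the basis set of the geometry's level, and it returns a barrier in electronic energy above the separated molecules at ωB97X-D/def2-SVP//B3LYP-D3(BJ)/def2-SVP in the gas phase that comes to 23.3 kcal/mol. Its figure for the whole step is a reaction energy of -64.8 kcal/mol in electronic energy between the separate, relaxed molecules of the two sides at ωB97X-D/def2-SVP//B3LYP-D3(BJ)/def2-SVP in the gas phase. In electronic energy in the gas phase, the change from B3LYP-D3(BJ)/def2-SVP to ωB97X-D/def2-SVP//B3LYP-D3(BJ)/def2-SVP raises the barrier, counted from the separated molecules, by 5.8 kcal/mol.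

Now the final pair. One of the two delivers a barrier in electronic energy above the separated molecules at PBE0-D3(BJ)/def2-TZVP//B3LYP-D3(BJ)/def2-SVP in the gas phase that comes to 25.0 kcal/mol. With it goes a reaction energy of -51.4 kcal/mol in electronic energy between the separate, relaxed molecules of the two sides at PBE0-D3(BJ)/def2-TZVP//B3LYP-D3(BJ)/def2-SVP in the gas phase. In electronic energy in the gas phase, the change from B3LYP-D3(BJ)/def2-SVP to PBE0-D3(BJ)/def2-TZVP//B3LYP-D3(BJ)/def2-SVP raises the barrier, counted from the separated molecules, by 7.4 kcal/mol.

The remaining level gives a barrier in electronic energy above the separated molecules at ωB97M-V/def2-TZVP//B3LYP-D3(BJ)/def2-SVP in the gas phase that comes to 27.3 kcal/mol. Its counterpart for the whole step is a reaction energy of -51.3 kcal/mol in electronic energy between the separate, relaxed molecules of the two sides at ωB97M-V/def2-TZVP//B3LYP-D3(BJ)/def2-SVP in the gas phase. In electronic energy in the gas phase, the change from B3LYP-D3(BJ)/def2-SVP to ωB97M-V/def2-TZVP//B3LYP-D3(BJ)/def2-SVP raises the barrier, counted from the separated molecules, by 9.8 kcal/mol.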